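Start with the groups on the reacting atoms, and keep this drawing in front of you: `COC(=O)[N-:3][N+:5](C)=[CH2:1].CO[C:2](C)=[CH2:4]>>COC(=O)[N:3]1[N:5](C)[CH2:1][C@:2](C)(OC)[CH2:4]1`. As drawn, from left to right, this step is a 1,3-dipolar cycloaddition of an azomethine imine to an alkene. What do you see on the left? The first molecule is neutral overall but carries two formal charges: N3 has the negative charge and the methoxycarbonyl group, and its neighbour N5 has the positive charge and a methyl group. N5 is double-bonded to C1, a methylene end. The second molecule is the alkene, where C4 is a methylene end and its partner C2 bears a methoxy group and a methyl group. And on the right? You find one molecule, a five-membered ring with no formal charges, running N3, N5, C1, C2, C4 and back to N3. Which bonds are new? There are two: C1-C2 joins the methylene end of the dipole to the alkene carbon with the two groups, and N3-C4 joins the negatively charged nitrogen to the methylene end of the alkene. What about the double bonds? C1-N5 drops to a single bond, and C2-C4 drops to a single bond. The drawing gives C2 one defined configuration in the ring. The comparison is of electronic energies in the gas phase; the geometries come from B3LYP-D3(BJ)/def2-SVP and stay the same at both levels; each reaction energy is taken between the separate, relaxed molecules of the two sides. The reaction energy of this step is -42.5 kcal/mol at B3LYP-D3(BJ)/def2-SVP, -44.4 kcal/mol at ωB97M-V/def2-TZVP, a shift of -1.9 kcal/mol. In this class, with 238 steps counted, the median shift is -1.9 kcal/mol, with eight of ten between -2.9 kcal/mol and -0.7 kcal/mol; this step, one of those counted, lies inside that span. For a further step of this class, take 1.9 kcal/mol off its reaction energy at B3LYP-D3(BJ)/def2-SVP to estimate the one at ωB97M-V/def2-TZVP, give or take 1.2 kcal/mol (how far the span above reaches from its median); it is the shift's spread that the margin measures: how near either level comes to the true value is another matter. Worked on this step, -42.5 kcal/mol less 1.9 kcal/mol makes -44.4 kcal/mol: the value at ωB97M-V/def2-TZVP, to the tenth.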